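Take the bonds that have to be made and broken, and read them off the reaction as drawn: `CS[CH:1]=[C:3]=O.C1CO[CH:2]=[CH:7]C1>>CS[C@@H:1]1[C:3](=O)[C@H:2]2OCCC[C@@H:7]12`. As drawn, from left to right, this step is a [2+2] cycloaddition of a ketene with an alkene to a cyclobutanone.

What are the two molecules? The one on the left is a ketene. Its atoms run from C1 through C3 to oxygen, and C3 is the central carbon, double-bonded both to C1 and to that oxygen and carrying no hydrogen. C1 is the end carbon, and it bears one hydrogen and a methylthio group, attached through sulfur. The partner is a six-membered ring made up of one oxygen, three methylene groups and the two carbons of the double bond C2-C7. What sits at those two carbons? C2 bears one hydrogen and the ring oxygen, and C7 bears one hydrogen and a ring methylene group.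

Which bonds change? Two bonds form. C1-C7 joins the sulfur-bearing carbon of the ketene to the methylene-bearing carbon of the ring, and C3-C2 joins the central ketene carbon to the oxygen-bearing carbon of the ring. Does anything break outright? Nothing does. C1-C3 drops to a single bond, and C2-C7 drops to a single bond, while C3 keeps its double bond to oxygen.

What is new in the product? A four-membered ring of C1, C3, C2 and C7 now shares the C2-C7 edge with the six-membered ring, and C3 is its ketone carbon.

Electronic energies in the gas phase, barriers from the separated molecules; both levels on geometries from B3LYP-D3(BJ)/def2-SVP. 26.8 kcal/mol at B3LYP/def2-SVP, 19.7 kcal/mol at B3LYP-D3(BJ)/def2-SVP: this step's barrier moves by -7.1 kcal/mol between the two. Eight of ten of the 86 steps of its class computed alike show a move between -7.0 kcal/mol and -5.3 kcal/mol, with a median of -6.1 kcal/mol: this step lies under the lower end of that span. The barrier at B3LYP/def2-SVP with the class's median added came within 0.9 kcal/mol of the barrier at B3LYP-D3(BJ)/def2-SVP in eight of ten or more of these steps: allow for as much on a next step of the class. On this step itself 26.8 kcal/mol with the median added gives 20.7 kcal/mol, 1.0 kcal/mol from the 19.7 kcal/mol at B3LYP-D3(BJ)/def2-SVP: outside that allowance.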